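Read the left side by its two ends: an imine carbon at one end of a short chain, and a nitrogen bearing a methyl group and a hydroxy group at the other: `[H]/N=[CH:9]\[CH2:2][CH2:7][N:8](C)O>>[CH2:2]=[CH2:7].[H]/N=[CH:9]\[N:8](C)O`. In this step, as in every member of its class, a carbon-nitrogen bond forms, a carbon-carbon bond breaks, a carbon-nitrogen bond breaks and a carbon-carbon single bond becomes a double bond; the members are steps that start from one molecule, all from two public data sets and recomputed here. Membership goes by the changing bonds and by which of them share an atom, not by what else the molecule bears; the largest member has 10 non-hydrogen atoms. The starting molecule is open-chain, and its four reacting atoms are bonded in a line: C9 to C2, C2 to C7, C7 to N8. C9 carries one hydrogen and its double bond to the imine nitrogen, which bears a hydrogen of its own. C2 and C7 are methylene carbons, each with two hydrogens. N8 carries the methyl group and the hydroxy group, and its third bond runs to C7. In this step C2-C9 breaks and C7-N8 breaks, which cuts the two-carbon unit out of the chain. C7-C2 rises to a double bond, and that unit leaves as ethene. N8-C9 forms as the new bond. At the saddle point the reacting atoms C2, C7, N8 and C9 form a ring of four atoms. The second product is an amidine, in which C9 now bears N8 in place of C2, alongside its imine nitrogen and its hydrogen. Electronic energies in the gas phase, barriers from the minimum at the reactant end of the path; both levels on geometries from B3LYP-D3(BJ)/def2-SVP. From B3LYP-D3(BJ)/def2-SVP to ωB97M-V/def2-TZVP this step's barrier goes from 69.5 kcal/mol to 72.8 kcal/mol: by +3.3 kcal/mol. Of its class 419 steps are computed alike: for them that move has a median of +3.8 kcal/mol, and eight of ten lie between +0.7 kcal/mol and +7.7 kcal/mol: this step lies inside that span. The class's median move, +3.8 kcal/mol, is smaller than the allowance, so it is the allowance that counts; take the barrier at B3LYP-D3(BJ)/def2-SVP of a next step computed alike and add the median of its class; the barrier at ωB97M-V/def2-TZVP should lie within 3.9 kcal/mol of that: of the steps counted, eight of ten or more bear that out. Left as it stands, this step's 69.5 kcal/mol at B3LYP-D3(BJ)/def2-SVP lies 3.3 kcal/mol from its barrier at ωB97M-V/def2-TZVP; adding the median gives 73.3 kcal/mol and leaves 0.5 kcal/mol: within the allowance. The 419 steps counted include this step.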